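What do the drawn structures alone tell? In `C/[CH:2]=[CH:8]/[CH:9]=[CH:4]/C#N` a methyl group sits on C2 and a cyano group on C4, the two ends of a four-carbon chain. In `N#C/[CH:6]=[CH:3]/Cl` a cyano group sits on C6 and a chlorine on C3. The product `C[C@@H:2]1[CH:8]=[CH:9][C@H:4](C#N)[C@H:3](Cl)[C@H:6]1C#N` is a six-membered ring. C2-C6 forms and C4-C3 forms. C8-C9 rises to a double bond, while C2-C8, C9-C4 and C6-C3 each drop to a single bond. At the transition state the reacting atoms form a ring of six atoms, and the arrangement is exo.

How high should the barrier be? The forecaster reasoned that a cyano group on each partner would weaken the interaction between them, and it thought the methyl group would make up for that only in part. It expected the chlorine to hamper a forming bond as well, so the barrier should lie above that of an unsubstituted case. For the reaction energy the forecaster reasoned that two pi bonds would be traded for two sigma bonds, but it expected the lost conjugation of the cyano group to take back some of the gain.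

A number needs its convention before it can be read: what follows is electronic energy at ωB97M-V/def2-TZVP on geometries from B3LYP-D3(BJ)/def2-SVP in the gas phase wherever nothing else is named, with each barrier counted from the separated molecules. The saddle point then shows a barrier in electronic energy above the separated molecules at ωB97M-V/def2-TZVP//B3LYP-D3(BJ)/def2-SVP in the gas phase that comes to 20.7 kcal/mol. On that height, the blind forecast of 25.0 kcal/mol for the barrier in electronic energy above the separated molecules at ωB97M-V/def2-TZVP//B3LYP-D3(BJ)/def2-SVP in the gas phase was 4.3 kcal/mol too high. Across the whole step the calculation finds a reaction energy of -40.8 kcal/mol in electronic energy between the separate, relaxed molecules of the two sides at ωB97M-V/def2-TZVP//B3LYP-D3(BJ)/def2-SVP in the gas phase. The blind forecast of -38.0 kcal/mol for the reaction energy in electronic energy between the separate, relaxed molecules of the two sides at ωB97M-V/def2-TZVP//B3LYP-D3(BJ)/def2-SVP in the gas phase was 2.8 kcal/mol too high.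

Which kind of energy is meant? Zero-point energy is the vibrational energy that a molecule keeps even in its lowest vibrational state. With it included, going from electronic energy to electronic energy with zero-point energy at B3LYP-D3(BJ)/def2-SVP in the gas phase raises the barrier, counted from the separated molecules, by 1.7 kcal/mol. One kind further, going from electronic energy to enthalpy at B3LYP-D3(BJ)/def2-SVP in the gas phase moves the barrier, counted from the separated molecules, by 0.8 kcal/mol, which counts as about the same. For free energy, going from electronic energy to free energy (harmonic, 1 atm) at B3LYP-D3(BJ)/def2-SVP in the gas phase raises the barrier, counted from the separated molecules, by 15.2 kcal/mol. With the low modes treated and the standard state changed, the same saddle point has a barrier in free energy (low modes after Grimme, 1 M) above the separated molecules at ωB97M-V/def2-TZVP//B3LYP-D3(BJ)/def2-SVP in the gas phase that comes to 34.5 kcal/mol.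

And from where is the count taken? The two partners can form a complex, which gives a barrier in electronic energy above the complex of the two partners at ωB97M-V/def2-TZVP//B3LYP-D3(BJ)/def2-SVP in the gas phase that comes to 22.6 kcal/mol. How far apart do the two zeros lie on the geometry level itself? There, counted from the complex of the two partners the barrier in electronic energy at B3LYP-D3(BJ)/def2-SVP in the gas phase is 3.7 kcal/mol higher than counted from the separated molecules. Keep basis-set superposition in mind: with a double-zeta basis, partners that sit close use each other's basis functions, so the complex and the saddle point both come out a few kcal/mol too low relative to the separated molecules.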